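Start with the bonds that have to be made and broken in `c1ccc([NH2+:6][BH3-:7])cc1.C[N:8]=[CH2:3]>>c1ccc([NH:6][BH2:7])cc1.C[NH:8][CH3:3]`: H6-N8 and H7-C3 form, H6-N6 and B7-H7 break. The step drawn here, read from left to right, is a transfer of two hydrogens from an amine borane to an imine.

On the left, N6 carries the phenyl ring, H6 and B7, and it bears the positive formal charge. B7 bears the negative formal charge and holds H7. The partner has a double bond between C3 and N8, with a methyl group on N8. H6 passes from N6 to N8, one nitrogen to another, and H7 passes from B7 to C3, boron to carbon. C3-N8 drops to a single bond, and both formal charges are gone on the right.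

How high is the saddle point that joins the two sides? And is that height one number, or does it change with the kind of energy, the level and the surroundings?

What follows is electronic energy at ωB97M-V/def2-TZVP on geometries from B3LYP-D3(BJ)/def2-SVP in the gas phase, with each barrier counted from the separated molecules, wherever nothing else is named. The transfer then has a barrier of 10.7 kcal/mol above the separated molecules, in electronic energy at ωB97M-V/def2-TZVP//B3LYP-D3(BJ)/def2-SVP in the gas phase.

What happens when the vibrations enter? With zero-point energy, the step shows a barrier of 9.1 kcal/mol above the separated molecules, in electronic energy with zero-point energy at ωB97M-V/def2-TZVP//B3LYP-D3(BJ)/def2-SVP in the gas phase. Enthalpy comes next, with a barrier of 8.5 kcal/mol above the separated molecules, in enthalpy at ωB97M-V/def2-TZVP//B3LYP-D3(BJ)/def2-SVP in the gas phase. The harmonic free energy brings a barrier of 21.1 kcal/mol above the separated molecules, in free energy (harmonic, 1 atm) at ωB97M-V/def2-TZVP//B3LYP-D3(BJ)/def2-SVP in the gas phase. The treatment of the low modes then gives a barrier of 21.6 kcal/mol above the separated molecules, in free energy (low modes after Grimme, 1 atm) at ωB97M-V/def2-TZVP//B3LYP-D3(BJ)/def2-SVP in the gas phase.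

Which reference stands behind a free energy? A standard state for dissolved molecules is the reference concentration to which the free energy of every species is referred. With the molar reference, the harmonic treatment gives a barrier of 19.2 kcal/mol above the separated molecules, in free energy (harmonic, 1 M) at ωB97M-V/def2-TZVP//B3LYP-D3(BJ)/def2-SVP in the gas phase. The low-mode treatment on that same reference gives a barrier of 19.7 kcal/mol above the separated molecules, in free energy (low modes after Grimme, 1 M) at ωB97M-V/def2-TZVP//B3LYP-D3(BJ)/def2-SVP in the gas phase.

Does the height depend on the method used for the energy? The geometries now stay as they are, and only the method changes. Level after level on the same structures (the saddle point and the minima on both sides, from B3LYP-D3(BJ)/def2-SVP), the barrier in electronic energy above the separated molecules in the gas phase reads 2.3 kcal/mol at B3LYP-D3(BJ)/def2-SVP, 8.6 kcal/mol at M06-2X/6-311+G(d,p), 4.8 kcal/mol at ωB97X-D/def2-SVP, 9.2 kcal/mol at ωB97X-D/def2-TZVP and 10.7 kcal/mol at ωB97M-V/def2-TZVP.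

How far does each method stand from the one that built the geometries? Set against B3LYP-D3(BJ)/def2-SVP, M06-2X/6-311+G(d,p)//B3LYP-D3(BJ)/def2-SVP raises the barrier, counted from the separated molecules, by 6.3 kcal/mol; both barriers are in electronic energy in the gas phase. Next, set against B3LYP-D3(BJ)/def2-SVP, ωB97X-D/def2-SVP//B3LYP-D3(BJ)/def2-SVP raises the barrier, counted from the separated molecules, by 2.5 kcal/mol; both barriers are in electronic energy in the gas phase. For the remaining pairing, set against B3LYP-D3(BJ)/def2-SVP, ωB97X-D/def2-TZVP//B3LYP-D3(BJ)/def2-SVP raises the barrier, counted from the separated molecules, by 6.9 kcal/mol; both barriers are in electronic energy in the gas phase.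

Last come the continuum models, two for each of two solvents. For the first solvent, at B3LYP-D3(BJ)/def2-SVP, in electronic energy, a conductor-like polarizable continuum model of toluene in place of the gas phase raises the barrier, counted from the separated molecules, by 3.6 kcal/mol, and at B3LYP-D3(BJ)/def2-SVP, in electronic energy, the SMD (solvation model based on density) continuum model of toluene in place of the gas phase raises the barrier, counted from the separated molecules, by 2.7 kcal/mol. For the second solvent, at B3LYP-D3(BJ)/def2-SVP, in electronic energy, a conductor-like polarizable continuum model of acetonitrile in place of the gas phase raises the barrier, counted from the separated molecules, by 6.4 kcal/mol, and at B3LYP-D3(BJ)/def2-SVP, in electronic energy, the SMD (solvation model based on density) continuum model of acetonitrile in place of the gas phase raises the barrier, counted from the separated molecules, by 5.9 kcal/mol.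

Where does the step lead? The transfer has a -26.9 kcal/mol reaction energy between the minima at the two ends of the path, in electronic energy at B3LYP-D3(BJ)/def2-SVP in the gas phase. The transfer shows a -27.8 kcal/mol reaction energy between the minima at the two ends of the path, in electronic energy at ωB97M-V/def2-TZVP//B3LYP-D3(BJ)/def2-SVP in the gas phase.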